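How high is the barrier for this step? We turn to the board and write it out: `[Pd+:3](<-[P:4](C)(C)c1ccccc1)([c:1]1cc(c2nsnc2c1N)C(=O)N[C@@H]1CN2CCC1CC2)<-[OH:5][B-:6]1([c:2]2ccc(F)cc2)OCCO1>>[Pd:3]([c:1]1cc(C(N[C@@H]2CN3CCC2CC3)=O)c2c(c1N)nsn2)(<-[P:4](c1ccccc1)(C)C)(<-[OH:5][B:6]1OCCO1)[c:2]1ccc(cc1)F`

The change drawn is a transmetalation from boron to palladium. We read Pd3 first: it carries a positive charge and holds C1, part of a benzothiadiazole ring that also bears an amino group and an amide leading to a quinuclidine cage, along with P4 and O5. P4 belongs to dimethylphenylphosphine. O5 carries a hydrogen and sits between Pd3 and B6. B6 carries a negative charge, and around it we count O5, the two oxygens of a five-membered ring closed by an ethylene bridge, and C2 of a para-fluorophenyl ring. C2 already touches Pd3 at the start, though the drawing shows no bond between the two. Pd3-C2 forms and C2-B6 breaks. On the right of the arrow, Pd3 holds C1, C2, P4 and O5, while B6 has lost its charge and keeps O5 and its two ring oxygens. OrbMol v2 (a neural network potential) gave the structures and energies.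

The forecaster saw only the drawing and reasoned from it. The aryl group looked ready for a short intramolecular shift inside a tight ring of palladium, oxygen, boron and carbon, with no ligand loss and no large reorganisation, which pointed to a modest barrier. Strain in that ring and strong donation from the phosphine kept the barrier from vanishing, in the forecaster's view. The fluorophenyl ring was expected to tilt and engage palladium first through its pi face, while boron flattened toward trigonal with help from its ring oxygens and O5 tightened toward boron. The product gained a true metal-carbon sigma bond, neutralised the charge separation and restored a planar boron, which made the step look clearly downhill, though two cis aryl groups and a weakly donating hydroxyl ligand limited the gain. At the saddle point the forecaster placed the forming bond moderately beyond its final length and the breaking bond well stretched, an early-to-middle transition state.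

The potential mimics ωB97M-V with def2-TZVPD. We now set the calculation beside that thinking. The scale is gas-phase electronic energy, from the first minimum, unless said otherwise. The path carries a saddle point 12.6 kcal/mol above the start in electronic energy and a free energy barrier of 11.7 kcal/mol at 298 K (Grimme's treatment of low modes). The path began from one starting conformer. The guess of 9.0 kcal/mol for the barrier in electronic energy lay 3.6 kcal/mol too low. The final form faces a return barrier of 9.5 kcal/mol in electronic energy.

Where does the step end? The step ends 3.1 kcal/mol above its start in electronic energy. In free energy at 298 K, the end minus the start is 2.6 kcal/mol. The guess of -15.0 kcal/mol for the end minus the start in electronic energy turned out 18.1 kcal/mol too low.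

We follow the atoms next, starting with the bond that forms. Pd3-C2 passes from 2.33 Å through 2.12 Å at the top of the barrier to 2.04 Å. On the forming bond at the saddle point the forecaster said 2.20 Å, which is 0.08 Å too long. C2-B6 goes from 1.65 Å in the starting form to 2.06 Å at the top of the barrier. On the breaking bond at the transition state the forecaster offered 1.87 Å, which is 0.19 Å too short. Pd3-O5 goes from 2.13 Å in the starting form to 2.17 Å at the top of the barrier. We turn to the oxygens around boron. In the starting form B6-O5 is 1.53 Å, at the top of the barrier 1.46 Å, in the final form 1.39 Å. In the starting form the total of the angles between the oxygens at B6 is 328°, at the top of the barrier 345°, in the final form 360°. Last, we walk around the metal. At the top of the barrier the four atoms on Pd3 pair off, C2 across from P4 and O5 across from C1. The angle P4-Pd3-C2 runs from 176° at the top of the barrier to 173° in the final form. Just this step of the cycle was computed.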